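As drawn, the diene `[CH2:7]=[CH:4]/[CH:9]=[CH:5]/Br` carries a bromine on C5 and nothing but hydrogen on its other end, C7. The partner `N#C/[CH:3]=[CH:1]/C#N` bears one cyano group on each of its alkene carbons, C3 and C1, on opposite sides of the double bond. Two bonds form, C7-C3 and C5-C1. In the product `N#C[C@@H:1]1[C@H:5](Br)[CH:9]=[CH:4][CH2:7][C@H:3]1C#N` the inner diene bond C4-C9 rises to a double bond, and C7-C4, C9-C5 and C3-C1 each drop to a single bond. The reacting atoms form a ring of six atoms at the transition state.

The forecaster reasoned that the two cyano groups make the alkene electron-poor, which would normally speed such a ring closure. It reasoned that the bromine donates weakly and withdraws inductively, so that the electronic match should be only moderate. The forecaster also thought that the bromine at C5 would get in the way of the new bond there, and that turning the diene into its reactive shape would add a further cost. For the reaction energy, the forecaster argued that the exchange of two pi bonds for two sigma bonds should release much energy. It expected the lost conjugation of the cyano groups and of the bromine to reduce that release slightly.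

A convention is needed at this point: unless something else is named, an energy here is an electronic energy at ωB97M-V/def2-TZVP on geometries from B3LYP-D3(BJ)/def2-SVP in the gas phase, and a barrier is counted from the separated molecules. For this saddle point the calculation gives a 16.9 kcal/mol barrier in electronic energy above the separated molecules at ωB97M-V/def2-TZVP//B3LYP-D3(BJ)/def2-SVP in the gas phase. The blind forecast of 19.0 kcal/mol for the barrier in electronic energy above the separated molecules at ωB97M-V/def2-TZVP//B3LYP-D3(BJ)/def2-SVP in the gas phase lies 2.1 kcal/mol over the calculated value. The two sides of the equation are separated by a reaction energy in electronic energy between the separate, relaxed molecules of the two sides at ωB97M-V/def2-TZVP//B3LYP-D3(BJ)/def2-SVP in the gas phase that comes to -47.3 kcal/mol. On that quantity, the blind forecast of -35.0 kcal/mol for the reaction energy in electronic energy between the separate, relaxed molecules of the two sides at ωB97M-V/def2-TZVP//B3LYP-D3(BJ)/def2-SVP in the gas phase lies 12.3 kcal/mol over the calculated value.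

The same saddle point can be quoted in other kinds of energy. Zero-point energy is the vibrational energy that a molecule keeps even in its lowest vibrational state. With it included, one obtains an 18.8 kcal/mol barrier in electronic energy with zero-point energy above the separated molecules at ωB97M-V/def2-TZVP//B3LYP-D3(BJ)/def2-SVP in the gas phase. The enthalpy version is a 17.9 kcal/mol barrier in enthalpy above the separated molecules at ωB97M-V/def2-TZVP//B3LYP-D3(BJ)/def2-SVP in the gas phase. Next comes a 31.6 kcal/mol barrier in free energy (harmonic, 1 atm) above the separated molecules at ωB97M-V/def2-TZVP//B3LYP-D3(BJ)/def2-SVP in the gas phase. Treating the low modes differently leads to a 32.2 kcal/mol barrier in free energy (low modes after Grimme, 1 atm) above the separated molecules at ωB97M-V/def2-TZVP//B3LYP-D3(BJ)/def2-SVP in the gas phase, and the other standard state to a 30.3 kcal/mol barrier in free energy (low modes after Grimme, 1 M) above the separated molecules at ωB97M-V/def2-TZVP//B3LYP-D3(BJ)/def2-SVP in the gas phase.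

Turning to the level of theory, with the saddle point and the minima on both sides kept as optimised at B3LYP-D3(BJ)/def2-SVP, the barrier in electronic energy above the separated molecules in the gas phase comes to 11.4 kcal/mol at B3LYP-D3(BJ)/def2-SVP, 13.7 kcal/mol at M06-2X/6-31G(d), 11.5 kcal/mol at PBE0-D3(BJ)/def2-TZVP and 16.9 kcal/mol at ωB97M-V/def2-TZVP. Against the geometry's own level, in electronic energy in the gas phase, the change from B3LYP-D3(BJ)/def2-SVP to M06-2X/6-31G(d)//B3LYP-D3(BJ)/def2-SVP raises the barrier, counted from the separated molecules, by 2.3 kcal/mol. Likewise, in electronic energy in the gas phase, the change from B3LYP-D3(BJ)/def2-SVP to PBE0-D3(BJ)/def2-TZVP//B3LYP-D3(BJ)/def2-SVP moves the barrier, counted from the separated molecules, by 0.1 kcal/mol, which counts as about the same. The medium is the remaining variable. Going from the gas phase to the SMD (solvation model based on density) continuum model of toluene at B3LYP-D3(BJ)/def2-SVP, in electronic energy, moves the barrier, counted from the separated molecules, by 0.4 kcal/mol, which counts as about the same. Going from the gas phase to the SMD (solvation model based on density) continuum model of acetonitrile at B3LYP-D3(BJ)/def2-SVP, in electronic energy, moves the barrier, counted from the separated molecules, by 0.9 kcal/mol, which counts as about the same.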